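Let us read the groups off the drawing first: `Br[C:5](=[CH2:3])[CH:9]=[O:8].CCO[C:1]1=[CH:6]CCC1>>CCO[C@@:1]12CCC[C@@H:6]1[CH2:3][C:5](Br)=[CH:9][O:8]2`. Bromine sits on C5, which stands between the methylene end C3 and the aldehyde carbon C9 with its oxygen O8. In the five-membered ring the ethoxy group sits on C1, and its neighbour C6 carries one hydrogen. C3-C6 and O8-C1 are the two bonds that form. C5-C9 rises to a double bond, while C3-C5, C9-O8 and C6-C1 each drop to a single bond. The product holds a six-membered ring through O8, C1, C6, C3, C5 and C9.

The step drawn here, read from left to right, is a hetero-Diels-Alder reaction of a heterodiene with an alkene. The group on the reacting carbon of the ring sits under the diene's two inner atoms, and the ring that holds the reacting double bond points away from them.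

What should we make of this from the structures alone? The forecaster reasoned that the bromine and the carbonyl make the heterodiene electron-poor. It reasoned that the ethoxy group makes the ring alkene electron-rich. The forecaster judged that this match should ease the barrier for a cycloaddition. The forecaster reasoned that two pi bonds give way to two single bonds, so the step should be downhill. The forecaster thought the gain should be smaller than for an all-carbon cycloaddition because a new carbon-oxygen single bond replaces a strong carbon-oxygen double bond.

Before any energy goes on the board, a word on conventions: what follows is electronic energy at ωB97M-V/def2-TZVP on geometries from B3LYP-D3(BJ)/def2-SVP in the gas phase, with each barrier counted from the separated molecules, wherever nothing else is named. The calculation finds an 11.2 kcal/mol barrier in electronic energy above the separated molecules at ωB97M-V/def2-TZVP//B3LYP-D3(BJ)/def2-SVP in the gas phase for this saddle point. The blind forecast of 13.0 kcal/mol for the barrier in electronic energy above the separated molecules at ωB97M-V/def2-TZVP//B3LYP-D3(BJ)/def2-SVP in the gas phase was 1.8 kcal/mol too high, which counts as a hit.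

Now we walk through the kinds of energy. Next on the board stands a 12.9 kcal/mol barrier in electronic energy with zero-point energy above the separated molecules at ωB97M-V/def2-TZVP//B3LYP-D3(BJ)/def2-SVP in the gas phase. The quantity after that takes the bare barrier and adds the zero-point energy, the thermal energy of motion and the pressure-volume term, as a difference between saddle point and start. For this quantity we write a 12.4 kcal/mol barrier in enthalpy above the separated molecules at ωB97M-V/def2-TZVP//B3LYP-D3(BJ)/def2-SVP in the gas phase. Then comes a 26.3 kcal/mol barrier in free energy (harmonic, 1 atm) above the separated molecules at ωB97M-V/def2-TZVP//B3LYP-D3(BJ)/def2-SVP in the gas phase. Grimme's treatment of the low modes gives a 27.1 kcal/mol barrier in free energy (low modes after Grimme, 1 atm) above the separated molecules at ωB97M-V/def2-TZVP//B3LYP-D3(BJ)/def2-SVP in the gas phase. A change of standard state brings a 24.4 kcal/mol barrier in free energy (harmonic, 1 M) above the separated molecules at ωB97M-V/def2-TZVP//B3LYP-D3(BJ)/def2-SVP in the gas phase. With both changes the board shows a 25.2 kcal/mol barrier in free energy (low modes after Grimme, 1 M) above the separated molecules at ωB97M-V/def2-TZVP//B3LYP-D3(BJ)/def2-SVP in the gas phase.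

So far every count starts from the separated molecules. The other zero is the complex at the reactant end of the path. From there we find a 12.9 kcal/mol barrier in electronic energy above the complex of the two partners at ωB97M-V/def2-TZVP//B3LYP-D3(BJ)/def2-SVP in the gas phase. The same zero gives a 16.9 kcal/mol barrier in free energy (harmonic, 1 M) above the complex of the two partners at ωB97M-V/def2-TZVP//B3LYP-D3(BJ)/def2-SVP in the gas phase.

We can also ask how far apart the two zeros lie. Counted from the complex of the two partners the barrier in electronic energy at B3LYP-D3(BJ)/def2-SVP in the gas phase is 5.5 kcal/mol higher than counted from the separated molecules. The depth of the complex is no sharp number here: in a double-zeta basis close partners borrow each other's basis functions, and that lowers both the complex and the transition state by a few kcal/mol against the separated molecules.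

Now we look at where the step leads. The path ends with a -30.0 kcal/mol reaction energy in electronic energy between the minima at the two ends of the path at ωB97M-V/def2-TZVP//B3LYP-D3(BJ)/def2-SVP in the gas phase. The same minima show a -25.1 kcal/mol reaction energy in electronic energy between the minima at the two ends of the path at B3LYP-D3(BJ)/def2-SVP in the gas phase. The separated molecules give a -36.2 kcal/mol reaction energy in electronic energy between the separate, relaxed molecules of the two sides at ωB97M-V/def2-TZVP//B3LYP-D3(BJ)/def2-SVP in the gas phase. The blind forecast of -28.0 kcal/mol for the reaction energy in electronic energy between the separate, relaxed molecules of the two sides at ωB97M-V/def2-TZVP//B3LYP-D3(BJ)/def2-SVP in the gas phase was 8.2 kcal/mol too high.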